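`Br[C:4]#[N+:3][O-:8].CO[C:6](C)=[CH2:7]`

One partner carries bromine on C4, and C4 is bound to N3, which in turn is bound to O8; N3 bears a formal positive charge and O8 a formal negative one. In the other partner the double bond joins C6 to C7. C6 holds a methoxy group and a methyl group, whereas C7 is a methylene end with two hydrogens and neither of those groups. The reaction as drawn is `Br[C:4]#[N+:3][O-:8].CO[C:6](C)=[CH2:7]>>CO[C@@:6]1(C)[C:4](Br)=[N:3][O:8][CH2:7]1`. As drawn, from left to right, this step is a 1,3-dipolar cycloaddition of a nitrile oxide to an alkene. Two bonds form, C4-C6 and O8-C7. The carbon that holds the bromine thus meets the carbon that holds the methoxy and methyl groups, and the oxygen meets the methylene end. C6-C7 drops to a single bond, and C4-N3 is drawn triple on the left and double on the right. The drawn product holds a ring of five atoms, made up of the chain of C4, N3 and O8 and the pair C6 and C7. Bromine stays on C4 in that ring, and both groups stay on C6, which has four different neighbours there.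

What follows is electronic energy at B3LYP-D3(BJ)/def2-SVP in the gas phase, with each barrier counted from the complex of the two partners, wherever nothing else is named. The bond orders are of Wiberg's kind, in the IAO basis. Setting out from the reactant end, the atoms to look at are the pairs C4 with C6 and O8 with C7. 26% into the stretch of the path in which the bonds change, the electronic energy at B3LYP-D3(BJ)/def2-SVP in the gas phase stands at 15.7 kcal/mol above the complex of the two partners; C4-C6 is 2.32 Å long (bond order 0.21), O8-C7 is 2.36 Å long (0.19). Where does the transition state lie? The transition state comes at 32% of the stretch of the path in which the bonds change. How high is that saddle point? The calculation finds a barrier of 16.1 kcal/mol above the complex of the two partners, in electronic energy at B3LYP-D3(BJ)/def2-SVP in the gas phase. Beside it stands a barrier of 20.0 kcal/mol above the complex of the two partners, in electronic energy at ωB97M-V/def2-TZVP//B3LYP-D3(BJ)/def2-SVP in the gas phase. How far have the two forming bonds changed at the saddle point? At the transition state the two forming bonds stand, on average, at 27% of their change in bond order; under 40% counts as early and over 60% as late, so it is early; the per cent of the stretch measures something else, the place on the way. Along the path the bonds change in one stage. Beyond the saddle point, C4 with C6 and O8 with C7 are again the pairs to look at. 52% into the stretch of the path in which the bonds change, the electronic energy at B3LYP-D3(BJ)/def2-SVP in the gas phase stands at 11.6 kcal/mol above the complex of the two partners; C4-C6 is 2.04 Å long (bond order 0.51), O8-C7 is 2.11 Å long (0.47). At 52% of that stretch the path is not yet at its end: the energy there lies 50.2 kcal/mol above the minimum at the product end of the path. The step has a -38.6 kcal/mol reaction energy between the minima at the two ends of the path, in electronic energy at B3LYP-D3(BJ)/def2-SVP in the gas phase. B3LYP-D3(BJ)/def2-SVP puts this step's reaction energy too high: on the same geometries ωB97M-V/def2-TZVP gives -47.7 kcal/mol.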